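Start with what hangs on the reacting atoms in `c1cc([C:2](CCC/[CH:5]=[CH:8]/[CH:6]=[CH2:1])=[CH2:9])co1>>c1cc([C@@:2]23CCC[C@@H:5]2[CH:8]=[CH:6][CH2:1][CH2:9]3)co1`. C2 carries a furan ring and a three-carbon chain, and its double bond runs out to C9, a methylene end. The chain ends at C5. C5, C8, C6 and C1 make up the diene, and C1 is a second methylene end. As drawn, from left to right, this step is an intramolecular Diels-Alder reaction. Two bonds form, C1-C9 and C5-C2. C6-C8 rises to a double bond, and C1-C6, C8-C5 and C9-C2 each drop to a single bond. The product as drawn holds a five-membered ring fused to a six-membered ring, and on this path the ring fusion is cis.

From the structures one would expect a single transition state, so the path should run in one stage. The forecaster reasoned that building a bond to C2 would be costly, and that the furan ring would stabilise charge or radical character at that carbon. C1-C9 should therefore change first, and C5-C2 should lag. The barrier should sit slightly above that of a plain unactivated intramolecular case, because making a quaternary centre at C2 would add cost. The transition state should lie roughly midway along the bond changes, and the forecaster judged its position central.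

Now to the path itself. Energies are given in electronic energy at B3LYP-D3(BJ)/def2-SVP in the gas phase, unless something else is named, and a barrier is counted from the minimum at the reactant end of the path. For the bonds, the bond orders are of Wiberg's kind, in the IAO basis and the charges are IAO charges.

Where does the transition state lie? The transition state comes at 41% of the stretch of the path in which the bonds change. The blind forecast that the transition state would be central does not hold: judged by how far the bond changes have come, the transition state is early. At that saddle point the bonds to look at are C1-C9 and C5-C2, and at 41% of the stretch of the path in which the bonds change the electronic energy at B3LYP-D3(BJ)/def2-SVP in the gas phase is 21.2 kcal/mol above the minimum at the reactant end of the path, with C1-C9 at 2.06 Å (bond order 0.49), C5-C2 at 2.48 Å (0.26).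

For the climb to that point the calculation finds a barrier of 21.2 kcal/mol in electronic energy above the minimum at the reactant end of the path at B3LYP-D3(BJ)/def2-SVP in the gas phase. Right beside it stands a barrier of 26.9 kcal/mol in electronic energy above the minimum at the reactant end of the path at ωB97M-V/def2-TZVP//B3LYP-D3(BJ)/def2-SVP in the gas phase. The blind forecast of 27.0 kcal/mol for the barrier in electronic energy above the minimum at the reactant end of the path at B3LYP-D3(BJ)/def2-SVP in the gas phase came out 5.8 kcal/mol too high.

Do the two new bonds change together or one after the other? The blind forecast that C1-C9 would change before C5-C2 along the path has the numbers leaning its way: they put C1-C9 ahead, though not by enough on every measure for a firm call. Taking each bond on its own, C1-C9 is half changed at 41% of the stretch of the path in which the bonds change, and C5-C2 is half changed at 58% of that stretch. On the number of stages, the blind forecast that the path would run in one stage holds: the path runs in one stage.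

Toward the close of the stretch, the bonds to read are again C1-C9 and C5-C2, and at 97% of the stretch of the path in which the bonds change the electronic energy at B3LYP-D3(BJ)/def2-SVP in the gas phase is 14.7 kcal/mol below the minimum at the reactant end of the path, with C1-C9 at 1.56 Å (bond order 0.99), C5-C2 at 1.78 Å (0.87). The point at 97% of that stretch is not the path's end: its energy stands 18.3 kcal/mol above the minimum at the product end of the path. The step shows a reaction energy in electronic energy between the minima at the two ends of the path at B3LYP-D3(BJ)/def2-SVP in the gas phase that comes to -33.0 kcal/mol.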